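`C/[N:7]=[C:2](\C)[O:3][c:8]1ccccc1C(F)F`

The bonds to be made and broken, C8-N7 and C8-O3, stand in the reaction as drawn: `C/[N:7]=[C:2](\C)[O:3][c:8]1ccccc1C(F)F>>C[N:7]([C:2](C)=[O:3])[c:8]1ccccc1C(F)F`. As drawn, from left to right, this step is a Chapman rearrangement.

On the left stands an aryl imidate, a single molecule. Its carbon C2 carries a methyl group, a double bond to N7 and a single bond to O3. N7 bears a methyl group of its own and has two partners in all, C2 and that methyl carbon. O3 links C2 to C8, a carbon of a benzene ring. The ring carbon next to C8 carries a difluoromethyl group, with one hydrogen and two fluorines on its carbon. On the right stands an isomer of that molecule, an acetamide whose nitrogen N7 holds three single bonds, to its methyl group, to C2 and to C8. C8-N7 is the new bond, and C8-O3 is lost: C8 passes from O3 to N7. O3-C2 rises to a double bond, and C2-N7 drops to a single bond. O3 is now a carbonyl oxygen with C2 as its sole partner. On the ring, C8 now bears nitrogen where the left side has oxygen.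

Both levels are run on one set of geometries, from B3LYP-D3(BJ)/def2-SVP; the energies are electronic, in the gas phase; by reaction energy is meant the difference between the reactant and the product, each at its lowest located minimum. This step's reaction energy is -18.6 kcal/mol at B3LYP/def2-SVP and -20.6 kcal/mol at B3LYP-D3(BJ)/def2-SVP: the reaction energy shifts by -2.0 kcal/mol. For this class (151 counted steps), the same change of level shifts the reaction energy by -2.4 kcal/mol in the median, by -3.4 kcal/mol to -1.7 kcal/mol in eight of ten; this step is among those counted and lies inside that span. With a further step of this class in hand, the class's rule gives that step's reaction energy at B3LYP-D3(BJ)/def2-SVP as the one at B3LYP/def2-SVP less 2.4 kcal/mol, usually to within 1.0 kcal/mol, as far as that span reaches from the median; that margin is on the change of level alone. Worked on this step, -18.6 kcal/mol less 2.4 kcal/mol makes -21.0 kcal/mol; the value computed at B3LYP-D3(BJ)/def2-SVP is -20.6 kcal/mol; the two values lie 0.4 kcal/mol apart, inside the margin.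

How often such an estimate holds was counted on some computed cases of the class; for further cases it may hold less often.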